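`CC(C)(C)[C:3]1=[CH:1][C@H:9]2[C:10](C)=[CH:11][C@@H:4]1[C:8](=O)[O:2]2>>CC(C)(C)[c:3]1[cH:4][cH:11][c:10](C)[cH:9][cH:1]1.O=[C:8]=[O:2]`

`COB(OC)[C:3]1=[CH:1][C@@H:9]2[C:10](C)=[CH:11][C@H:4]1[C:8](=O)[O:2]2>>COB(OC)[c:3]1[cH:4][cH:11][c:10](C)[cH:9][cH:1]1.O=[C:8]=[O:2]`

As drawn, from left to right, either reaction is a retro-Diels-Alder loss of carbon dioxide from the bicyclic adduct of a 2-pyrone and an alkyne.

A single group separates the two reactants: C3 carries a tert-butyl group in the tert-butyl member and a dimethoxyboryl group in the dimethoxyboryl member. In the first, a quaternary carbon is attached to C3; in the second, a boron atom with two methoxy groups is attached there. Everything else in the drawn connectivity is shared. Each reactant is a bridged bicyclic lactone built on a six-membered carbocycle that holds two carbon-carbon double bonds. Three bridges of two atoms each link the bridgeheads C4 and C9: the alkene unit C3-C1, the alkene unit C11-C10, and the lactone unit C8-O2. C8 bears the carbonyl oxygen and is bonded to C4, while O2 is bonded to C9. A methyl group sits on C10 in both members. As drawn, two bonds break, C4-C8 and C9-O2, and no bond forms between separate fragments. O2-C8 rises to a double bond. The varied group stands on C3, an atom that neither gains nor loses a bond as drawn. C3 is bonded directly to C4, and C1 lies between C3 and C9. The carbocycle becomes a benzene ring with the varied group on C3 and the methyl group on C10, in para positions. The second product of both members is carbon dioxide, made up of C8, O2 and the carbonyl oxygen.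

The numbers compared are electronic energies at B3LYP-D3(BJ)/def2-SVP; two barriers that lie 1.0 kcal/mol or less apart count as too close to call; the geometries come from the gas phase for both media; both members' barriers are counted from the reactant at its lowest located minimum. The tert-butyl member comes to a barrier of 14.7 kcal/mol in the gas phase, the dimethoxyboryl member to one of 16.8 kcal/mol: the two lie 2.1 kcal/mol apart, and the tert-butyl member has the lower barrier. The tert-butyl member's barrier stands at 14.1 kcal/mol and the dimethoxyboryl member's at 15.9 kcal/mol in a conductor-like polarizable continuum model of toluene; the gap is 1.8 kcal/mol, and the lower barrier is the tert-butyl member's. Set against the gas phase, the conductor-like model of toluene moves the tert-butyl member's barrier by -0.6 kcal/mol and the dimethoxyboryl member's by -0.9 kcal/mol; with its sign, as the dimethoxyboryl member's barrier less the tert-butyl member's, the gap reads +2.1 kcal/mol and then +1.8 kcal/mol: a move of 0.3 kcal/mol. Over 329 counted pairs, made of 247 reactions of this class, the same change of medium moves a barrier by 0.5 kcal/mol in the median and a pair's gap by 0.2 kcal/mol, sizes without sign; eight of ten gaps move by 0.4 kcal/mol or less; of the 129 pairs whose gap is called in the gas phase, the order in the conductor-like model of toluene is the same in 115, the reverse in none and too close to call in 14; this pair is one of those counted. Should a further pair of this class come up, what the gap is in the gas phase serves as the estimate in the conductor-like model of toluene, and eight of ten stay within 0.4 kcal/mol of that; the barriers themselves move at least twice as far: 0.5 kcal/mol in the median against 0.2 kcal/mol; what is counted is what the change of medium does to a pair's gap, not the error of the continuum model. With 0.3 kcal/mol, the move of this pair's gap lies within the allowance of 0.4 kcal/mol; the pair's order holds: the tert-butyl member has the lower barrier in the gas phase and in the conductor-like model of toluene.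

How often such an estimate holds was counted on some computed cases of the class; for further cases it may hold less often.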